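Reading `FC(F)(F)c1ccc([C:1]2=[CH:3][C@H:8]3O[C@@H:7]2[CH:2]=[CH:4]3)cc1>>FC(F)(F)c1ccc(-[c:1]2[cH:3][cH:8]o[cH:7]2)cc1.[CH:4]#[CH:2]` for what sits on the reacting atoms: C7 and C8 are bridgehead carbons, each with one hydrogen and each bonded to the same oxygen, and C2 and C4 carry one hydrogen apiece. As drawn, from left to right, this step is a retro-Diels-Alder loss of an alkyne from a 7-oxanorbornadiene to a furan. On the left there's one molecule, `FC(F)(F)c1ccc([C:1]2=[CH:3][C@@H:8]3[CH:4]=[CH:2][C@H:7]2O3)cc1`. Three bridges span C7 and C8: the oxygen, the C1 and C3 pair, and the C2 and C4 pair. C1 carries a phenyl ring with a trifluoromethyl group para to the attachment point, and C3 carries one hydrogen. Note the neighbours: C7 is bonded to the aryl-bearing C1, while C8 is bonded to the hydrogen-bearing C3. On the right there are two molecules. The first is `FC(F)(F)c1ccc(-[c:1]2[cH:3][cH:8]o[cH:7]2)cc1`, the furan. A furan is a five-membered ring. Here C7 and C8 flank the oxygen, and C1 and C3 are the other two ring carbons, which puts the aryl group on a ring carbon one atom away from the oxygen's neighbour position. The second is `[CH:4]#[CH:2]`, acetylene, built from C2 and C4. Two bonds break, C8-C4 and C7-C2, and those are what separate the pieces. No pair of atoms on the right is bonded that wasn't already bonded on the left. C3-C1 drops to a single bond. C8-C3 rises to a double bond, and so does C1-C7. C2-C4 is double on the left and triple in acetylene. Reaction energies are differences between the separate, relaxed molecules of the two sides; the two levels differ in how the energy is computed, not in the structures: the geometries are those of B3LYP-D3(BJ)/def2-SVP; the energies are electronic, in the gas phase. This step's reaction energy reads 12.4 kcal/mol at M06-2X/def2-TZVP and 16.3 kcal/mol at ωB97M-V/def2-TZVP; the shift is +3.9 kcal/mol. Within the class, over 242 counted steps, the same change of level shifts the reaction energy by +4.5 kcal/mol in the median, by +3.7 kcal/mol to +5.5 kcal/mol in eight of ten; this step, one of those counted, lies inside that span. For a further step of this class, its reaction energy at M06-2X/def2-TZVP plus 4.5 kcal/mol stands for the one at ωB97M-V/def2-TZVP, with a margin of 1.0 kcal/mol (how far that span reaches from its median); what the margin covers is the shift's spread among the counted steps, not the error of either level. On this step: 12.4 kcal/mol plus 4.5 kcal/mol gives 16.9 kcal/mol; the value computed at ωB97M-V/def2-TZVP is 16.3 kcal/mol; the difference, 0.6 kcal/mol, is inside the margin.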